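`c1(S(c2cc(ccc2)F)(=O)=O)ccc2c(CCC[C@H:2]2[CH2:3][N:1]([CH3:6])[C:7]([NH2:4])=[O:5])c1`

Across this step every bond stays in place, the stereocentre at C2 keeps its configuration, and one drawing serves for both sides: `c1(S(c2cc(ccc2)F)(=O)=O)ccc2c(CCC[C@H:2]2[CH2:3][N:1]([CH3:6])[C:7]([NH2:4])=[O:5])c1`. Behind energies and geometries stands a neural network potential, OrbMol v2.

The framework is a benzene ring fused to a saturated carbon ring. C2, the ring carbon attached directly to the benzene ring, carries the methylene carbon C3, and C3 leads on to N1. At the other edge of the fused system, a sulfonyl group links the benzene ring to another benzene ring that bears a fluorine atom. N1 holds three carbons: C3, the methyl carbon C6 and the carbonyl carbon C7. C7 holds O5 and the terminal amino nitrogen N4, which carries H4 among its hydrogens. The step is a rotation about the carbon-nitrogen bond in a urea. On one side of the C7-N1 bond stand O5 and N4, and on the other stand C3 and C6.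

The drawing gives connections and leaves the shape along the path open. Which group on N1 lies on the side of O5 at each end of the turn? Does N1 stay flat on the way, or does it fold into a pyramid? Does the turning bond stretch at the top of the path? Does the amino end keep its shape, and does the group behind C3 stay still? How high is the passage, and where does the end lie against the start?

The carbons on N1 answer first. The side of O5 is held by C3 at the start and by C6 at the end. The torsion angle O5-C7-N1-C3 is about 0° at the start, -75° at the saddle and about -165° at the end. The dihedral angle O5-C7-N1-C6 moves from about 175° through 46° in the transition structure to about -5°. At the transition state C3 and C6 straddle the carbonyl plane and lean toward O5.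

The nitrogen itself comes next. At the start the sum of the three bond angles at N1 is 360°, at the transition state about 330°, at the end 357°.

The carbonyl carbon supplies the bond readings. C7-N1 is 1.44 Å at the saddle point, against 1.37 Å at the start and 1.37 Å at the end. C7-O5 is 1.22 Å at the start, 1.21 Å in the transition structure and 1.22 Å at the end.

The outer parts of the molecule follow. The departure from flat about C7-N4 goes from about 10° at the start to about 0° at the saddle point and to about 10° at the end. The torsion angle C6-N1-C3-C2 is about 105° at the start, 172° in the transition state and about 105° at the end, and the group joined through N1-C3 turns as well. OrbMol v2 mimics ωB97M-V in def2-TZVPD. The energies complete the account.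

The measure is gas-phase electronic energy, from the starting form. The path crosses a saddle point 8.8 kcal/mol above the start, and the end form faces a return barrier of 7.2 kcal/mol. The path started from one initial conformer. The step ends 1.6 kcal/mol above its start. Just one of the two paths over the top was computed.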